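Which bonds have to be made and broken in this reaction, as drawn: `c1coc(N2[CH2:6][CH:2]=[CH:8][CH2:3]2)c1>>c1coc(-n2[cH:6][cH:2][cH:8][cH:3]2)c1.[H][H]`?

As drawn, from left to right, this step is a loss of dihydrogen from a five-membered ring (a 1,4-elimination across the ring).

One bond has to be made, H6-H3, and two have to be broken, H6-C6 and C3-H3. Three further bonds of the ring change their order: C6-C2 rises to a double bond, C8-C3 rises to a double bond, and C2-C8 drops to a single bond.

Now let us place those atoms in the reactant, `[CH:8]1=[CH:2][CH2:6]N(c2ccco2)[CH2:3]1`. It holds two five-membered rings joined by one bond. One is a furan ring, four carbons and an oxygen. The other holds a nitrogen and four carbons: going round from the nitrogen, C6, C2, C8 and C3. The bond between the rings joins that nitrogen to the furan carbon next to the furan oxygen. C6 and C3 are the two ring carbons bonded to the nitrogen, and each is a methylene carbon: C6 carries H6 and a second hydrogen, C3 carries H3 and a second hydrogen. C2 and C8 lie between them, joined by the one double bond of this ring, and each carries a single hydrogen. Beyond hydrogen, none of these four carbons bears a substituent; the furan ring stands on the nitrogen. H6 and H3 start on different carbons, and C6 and C3 have no bond to each other: the nitrogen lies between them on one side of the ring, C2 and C8 on the other.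

The new ring in `c1coc(-n2[cH:6][cH:2][cH:8][cH:3]2)c1` is a pyrrole with two double bonds, C6-C2 and C8-C3, and each of its four carbons bears one hydrogen, with the furan ring still on the nitrogen. H6 and H3 leave as `[H][H]`.

In this class one molecule passes through the saddle point; level, geometries and harmonic frequencies: B3LYP-D3(BJ)/def2-SVP, gas phase; both barriers count from the reactant at its lowest located minimum.

The energy that vibrations keep at absolute zero, the zero-point energy, differs between starting point and saddle point: that difference is added.

52.8 kcal/mol in electronic energy, 48.3 kcal/mol with zero-point energy: a correction of -4.5 kcal/mol.

In the 159 reactions counted for this class the median correction is -4.6 kcal/mol, four in five from -5.1 kcal/mol to -4.5 kcal/mol.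

Among these reactions a correction of -4.6 kcal/mol brought the electronic barrier to the one with zero-point energy, within a margin of 0.5 kcal/mol, in at least four cases in five.

What the median correction gives here, 48.2 kcal/mol, misses the computed 48.3 kcal/mol by 0.1 kcal/mol: inside the margin.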